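`O=[C:9]=[CH:1]F.FC(F)(F)c1ccc([CH:4]=[O:7])cc1>>O=[C:9]1[C@@H:1](F)[C@@H:4](c2ccc(C(F)(F)F)cc2)[O:7]1`

`O=[C:9]=[CH:1]Cl.FC(F)(F)c1ccc([CH:4]=[O:7])cc1>>O=[C:9]1[C@H:1](Cl)[C@H:4](c2ccc(C(F)(F)F)cc2)[O:7]1`

The pair shown is made of two reactions of a single class: from left to right as drawn, a [2+2] cycloaddition of a ketene with a carbonyl compound to a beta-lactone each time.

Note to self: the aldehyde is the same in both reactions, para-trifluoromethylbenzaldehyde, with C4 as its carbonyl carbon and O7 as its carbonyl oxygen. The ketene frame is shared as well: C9 carries the terminal oxygen and is doubly bonded to C1. Left-hand side of the fluoro member: fluoroketene and the aldehyde, two separate molecules. Left-hand side of the chloro member: chloroketene and that same aldehyde, again two separate molecules. Right-hand side, each time: one molecule, a beta-lactone built on a four-membered ring. Going round that ring gives C9, C1, C4, O7 and back to C9.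

New on the right are C1-C4 and C9-O7, the two bonds that link the partners. What is gone is the second bond of two double bonds: C1-C9 drops to a single bond, and C4-O7 drops to a single bond. Every atom pair bonded on the left is still bonded on the right.

The one group that changes is the halogen on C1: fluorine in the fluoro member, chlorine in the chloro member. So it sits directly on an atom whose bonds change, on both sides. On the left, C9 is one atom away from the halogen, and C4 belongs to the other molecule. On the right, C4 and C9 are each one atom away from it, and both are ring neighbours of C1.

Only the level changes; the reaction energies stay electronic and in the gas phase; lower means further towards the negative; at 1.0 kcal/mol or less apart, two reaction energies are too close to call; one definition serves both members: right-hand side less left-hand side, taken between the separate, relaxed molecules of the two sides; structures are not part of the comparison: reactants and products are those optimised at B3LYP-D3(BJ)/def2-SVP for both levels.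

For the reaction energy at M06-2X/def2-TZVP the calculation returns -40.2 kcal/mol for the fluoro member and -32.9 kcal/mol for the chloro member: a difference of 7.3 kcal/mol, and the fluoro member lies lower.

At ωB97M-V/def2-TZVP the fluoro member shows a reaction energy of -41.6 kcal/mol, the chloro member one of -34.7 kcal/mol; the fluoro member's reaction energy is the lower of the two, by 6.9 kcal/mol.

Run the chloro member's reaction forwards and the fluoro member's backwards, on paper: the energy of that exchange is the chloro member's reaction energy less the fluoro member's.

The fluoro member's reaction energy shifts by -1.4 kcal/mol between M06-2X/def2-TZVP and ωB97M-V/def2-TZVP; the chloro member's shifts by -1.8 kcal/mol; the difference reads +7.3 kcal/mol at M06-2X/def2-TZVP and +6.9 kcal/mol at ωB97M-V/def2-TZVP and so changes by 0.4 kcal/mol.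

For 461 pairs from 357 reactions of the class, the median sizes are 1.6 kcal/mol for the shift of a reaction energy and 0.3 kcal/mol for the change of a difference; in eight pairs out of ten the change stays at 0.5 kcal/mol or less; ranking is possible at M06-2X/def2-TZVP for 388 pairs: at ωB97M-V/def2-TZVP the ranking comes out the same in 384, opposite in none, too close to call in 4; that count includes this pair.

Given a further pair from this class, the difference at ωB97M-V/def2-TZVP can be put equal to the one at M06-2X/def2-TZVP, a rule that is off by 0.5 kcal/mol or less eight times out of ten; the lower member stays the lower in 384 of 388 pairs that can be ranked; one reaction energy alone shifts by 1.6 kcal/mol in the median, at least double the 0.3 kcal/mol of a difference; what is measured is the change of level, not the error of either level.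

This pair: a change of 0.4 kcal/mol in the difference, within the 0.5 kcal/mol that covers eight pairs in ten; the ranking is the same both times: the fluoro member lies lower at M06-2X/def2-TZVP and at ωB97M-V/def2-TZVP.

How often such an estimate holds was counted on some computed cases of the class; for further cases it may hold less often.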